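Take the step as drawn: `O=C(C)O[C@@H]1C(=C(C)[C@H]([C@@H]2[C@H]1[C:7](C(O2)=O)=[CH2:2])n1cc(nn1)-c1ccccc1)[C@H](CCCOC(=O)C)C.F[C:5](F)F>>n1(cc(-c2ccccc2)nn1)[C@H]1[C@@H]2[C@H]([C@H](OC(=O)C)C([C@@H](C)CCCOC(=O)C)=C1C)[C:7](C(O2)=O)[CH2:2][C:5](F)(F)F`. What has to be made and what has to be broken? C2-C5 has to form, between the methylene carbon C2 of the substrate and C5, the carbon of the trifluoromethyl radical. Nothing has to break outright, but C2-C7 becomes a single bond, and in the product C7 carries the unpaired electron. What sits on these atoms? C2 carries two hydrogens, and C5 carries three fluorines. C7 is a ring atom, bonded to the ring's carbonyl carbon and to a ring carbon that bears one hydrogen. What happens here is an attack of a carbon radical at the methylene end of an alkene that bears a carbonyl group.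

That leaves you with open questions. How far apart are C2 and C5 in the transition structure, and how much has C2-C7 changed there? What is the barrier, and where does the step come out in energy? Begin with the double bond of the substrate: the computation shows C2-C7 measuring 1.32 Å in the path's first minimum. Now the saddle point, where you find C2-C5 of length 2.50 Å in the transition structure, beside C2-C7 of length 1.33 Å at the transition state. The other side of the step shows a C2-C5 separation of 1.52 Å at the product end of the path, beside C2-C7 measuring 1.48 Å at the path's product end.

Now for the energies. Note the convention: gas-phase free energy (1 atm, 298 K, Grimme's treatment of low modes) is meant, counted from the complex of the two partners. The energies and coordinates were obtained with a neural network potential, OrbMol v2. So how high is the climb? For this step you have a 1.6 kcal/mol barrier. And the balance of the whole step? Here you get a reaction energy of -39.3 kcal/mol between the minima at either end. Just one starting conformer and arrangement of the partners was followed. The potential mimics ωB97M-V in def2-TZVPD.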